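As drawn, the two reactants share one reacting frame. In `[H]/N=[C:8](\[CH:9]=O)[C:4](CN)=[CH2:6]` the imine carbon C8 carries the formyl carbon C9 and is bonded to C4, and C4 carries the terminal methylene C6. In the product `N=[C:8]=[C:4](CN)[CH2:6][CH:9]=O` the formyl carbon sits on C6. Between the two drawings C9-C6 forms and C8-C9 breaks, while C8-C4 rises to a double bond and C4-C6 drops to a single bond. The four reacting atoms make a ring of four at the transition state. The one change is the group on C4, an atom that gains and loses no partner but stands next to both C8 and C6. It is an aminomethyl group in the one member and a methyl group in the other, whose reactant is `[H]/N=[C:8](\[CH:9]=O)[C:4](C)=[CH2:6]`.

The forecaster reasoned that the methyl group would be a mere spectator. It reasoned that the amine of the aminomethyl group could reach for the formyl oxygen with one of its hydrogens. The forecaster thought that this contact would be tighter at the transition state than in the reactant, and that the oxygen would carry added negative charge there. The forecaster judged that the inductive pull of the side chain should matter little. From this it expected the aminomethyl member to have the lower barrier, by a small but clear margin.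

For the energies that speak to this, the level is B3LYP-D3/TZVP in the gas phase and the energies are given in electronic energy, unless something else is named; a barrier is counted from the reactant as the data set optimised it on its own. The energies are the RGD1 data set's own, at B3LYP-D3/TZVP; the set assigned each saddle point to its reaction with a trained classifier and reports no path followed from any of them at a DFT level; bond orders and charges are ours, at B3LYP-D3(BJ)/def2-SVP on the data set's geometries. On the two barriers: the blind forecast that the aminomethyl member would have the lower barrier does not hold: the barrier in electronic energy at B3LYP-D3/TZVP in the gas phase (above the reactant as the data set optimised it on its own) for the aminomethyl member, 65.6 kcal/mol, is higher than that for the methyl member, 63.3 kcal/mol. The calculation gives the difference directly: the barrier in electronic energy at B3LYP-D3/TZVP in the gas phase (above the reactant as the data set optimised it on its own) of the aminomethyl member lies 2.3 kcal/mol above that of the methyl member. On the size of the gap: the blind forecast of 2.0 kcal/mol for the gap by which the aminomethyl member would lie below the other, both barriers taken in electronic energy at B3LYP-D3/TZVP in the gas phase (above the reactant as the data set optimised it on its own), came out 4.3 kcal/mol too large.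

The transition states can then be set side by side. For what follows, bond orders are Wiberg bond orders in the IAO basis and charges are IAO charges, at B3LYP-D3(BJ)/def2-SVP on the data set's geometries. The position of the saddle point comes next: the transition state is central in both members. On the two bonds to the migrating formyl carbon, the calculation finds that C8-C9 and C9-C6 are about equally far along at the transition state of the methyl member. On how evenly the four bonds change, the synchronicity at the transition state of the methyl member, 0.97, is larger than that at the transition state of the aminomethyl member, 0.89. The varied group stands one bond from C8, and for this atom the calculation finds that the charge on C8 at the transition state of the methyl member, 0.11 e, is more negative than that at the transition state of the aminomethyl member, 0.14 e. For the remaining quantities, the two members are about the same in the mean share of their change in bond order that the two forming and breaking bonds have made, the charge on C9 and the charge on C6, all at the transition state. The product side is the last thing to compare: the reaction energy in electronic energy at B3LYP-D3/TZVP in the gas phase (between the molecules of the two sides, each as the data set optimised it on its own) for the methyl member, 6.6 kcal/mol, and that for the aminomethyl member, 6.9 kcal/mol, are about the same.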